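Which bonds have to be made and broken in `COC(=O)[C:3]([C:1](C1CCC1)=[CH2:2])=[N+:8]=[N-:4]>>COC(=O)[C:3]1=[C:1](C2CCC2)[CH2:2][N:4]=[N:8]1`? The step drawn here, read from left to right, is a 1,5-electrocyclisation of a vinyldiazo compound to a 3H-pyrazole. One bond forms, C2-N4, and none breaks outright. What do you have on the left? The reactant is an open-chain diazo compound with a vinyl group on the diazo carbon. C3 is that diazo carbon. N8 is the inner nitrogen, with a formal positive charge, and N4 is the terminal nitrogen, with a formal negative charge. C1 is the inner carbon of the vinyl group, and C2 is its methylene end. And on the right? The product is a neutral five-membered ring with two adjacent nitrogens. Which atoms does the new bond join? C2-N4 closes the ring between the methylene end and the terminal nitrogen. C2 keeps both of its hydrogens and becomes the saturated ring carbon. Where do the double bonds go? C2-C1 drops to a single bond, and C1-C3 rises to a double bond. The link between C3 and N8 is drawn double on the left and single on the right, and both formal charges are gone. What do the carbons carry besides? You will find the cyclobutyl group on C1 and the methyl ester on C3.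
The two reaction energies told here are taken between the reactant and the product, each at its lowest located minimum, as the product side's energy less the reactant side's; the geometries, the harmonic frequencies and the energies all come from one level, B3LYP-D3(BJ)/def2-SVP in the gas phase; throughout this class one molecule becomes another; each species counts as an ideal gas at 1 atm, 298.15 K. This step's reaction energy is -3.8 kcal/mol in electronic energy and -2.7 kcal/mol in free energy: a correction of +1.1 kcal/mol. The entropy term alone comes to +0.8 kcal/mol: as many molecules leave as entered, and what changes is mostly vibration; the rest of the correction, +0.3 kcal/mol, is zero-point energy and thermal enthalpy. Across all classes, over 14,077 computed steps in which one molecule becomes another (none larger than 26 non-hydrogen atoms), the correction has a median of 0.0 kcal/mol, and four in five lie between -1.7 kcal/mol and +2.8 kcal/mol; for any such step of a class not counted here the electronic reaction energy stands as the estimate; margin 2.8 kcal/mol. For the 97 steps counted in this class alone the correction has a median of +1.8 kcal/mol and spans +1.0 kcal/mol to +2.4 kcal/mol in four cases of five; the step told here stands inside that range. The reaction energy in free energy of a further step of this class is estimated by its electronic reaction energy plus 1.8 kcal/mol, the margin being 0.8 kcal/mol, as far as that range reaches from the median; the margins told here describe the correction's spread, not the reaction energy's accuracy. This step by the coarser rule: -3.8 kcal/mol unchanged, against -2.7 kcal/mol from the calculation, a gap of 1.1 kcal/mol, inside that rule's margin of 2.8 kcal/mol. The class's rule yields -3.8 kcal/mol plus 1.8 kcal/mol, that is -2.0 kcal/mol, and leaves 0.7 kcal/mol to the computed -2.7 kcal/mol: inside the class's margin of 0.8 kcal/mol; the nearer estimate is the class's.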